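`CO[C:6](=[CH2:8])[O:7][CH2:1][C:2](C(=O)N(C)C)=[CH2:3]>>CO[C:6]([CH2:8][CH2:3][C:2](C(=O)N(C)C)=[CH2:1])=[O:7]`

`CCC[C:2](=[CH2:3])[CH2:1][O:7][C:6](OC)=[CH2:8]>>CCC[C:2]([CH2:3][CH2:8][C:6](OC)=[O:7])=[CH2:1]`

The two reactions shown share their class: either one, taken from left to right as drawn, is a Claisen-type [3,3]-sigmatropic rearrangement of an allyl vinyl or allyl aryl ether, sulfide or amine.

The two structures differ in one group, on C2: the dimethylcarbamoyl member carries a carbonyl group bearing a dimethylamino nitrogen there, and the propyl member carries a straight chain of three carbons. On the left-hand side, each member is an open-chain ether. O7 joins C1 to C6, C6 bears a methoxy group and the methylene end C8, and C2, next to C1, bears the methylene end C3. On the right-hand side, each member is a methyl ester with C6 and O7 as its carbonyl group. Two methylene carbons, C8 and C3, link C6 to C2, and C1 has become a methylene end on C2. In both members, the new bond is C8-C3, and O7-C1 is lost. C6-O7 rises to a double bond, and so does C1-C2. C8-C6 drops to a single bond, and so does C2-C3. The changed group stands on C2 on both sides. C2 is itself an atom whose bonds change, and it is next to C1 and C3, the carbons of the lost bond and the new one.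

For both members the reaction energy is taken between the reactant and the product, each at its lowest located minimum, right-hand side less left-hand side; what is compared throughout is the reaction energy at B3LYP-D3(BJ)/def2-SVP in the gas phase; a difference of 1.0 kcal/mol or less is too close to call; above that, the lower reaction energy is the more negative or less positive one; reactants and products keep the structures optimised at B3LYP-D3(BJ)/def2-SVP, where their harmonic frequencies are computed as well; in the free energies the temperature is 298.15 K and each molecule is an ideal gas at 1 atm.

The reaction energies in electronic energy are -38.2 kcal/mol (the dimethylcarbamoyl member) and -36.8 kcal/mol (the propyl member): a difference of 1.4 kcal/mol, and the dimethylcarbamoyl member lies lower.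

The dimethylcarbamoyl member has a reaction energy of -36.8 kcal/mol in free energy, the propyl member one of -36.0 kcal/mol; with a difference of 0.8 kcal/mol no lower member is named.

The difference, the propyl member's reaction energy less the dimethylcarbamoyl member's, is what a formal exchange would cost or give: the propyl member's reaction forwards together with the dimethylcarbamoyl member's backwards.

The shifts from electronic energy to free energy are +1.4 kcal/mol (the dimethylcarbamoyl member) and +0.8 kcal/mol (the propyl member); the difference reads +1.4 kcal/mol in electronic energy and +0.8 kcal/mol in free energy and so changes by 0.6 kcal/mol.

The count for this class covers 1,477 pairs built from 1,515 reactions: a reaction energy shifts by 0.7 kcal/mol in the median, a difference by 0.6 kcal/mol (sizes only); eight in ten differences change by 1.2 kcal/mol at most; ranking is possible in electronic energy for 1,083 pairs: in free energy the ranking comes out the same in 939, opposite in none, too close to call in 144; this pair is part of that count.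

For a pair of the class that was not counted, take the difference in free energy to be its value in electronic energy: within 1.2 kcal/mol of that value eight times out of ten; in 939 of the 1,083 ranked pairs the lower member stays the same; for a single reaction energy the median shift is 0.7 kcal/mol, above the difference's 0.6 kcal/mol yet under two times that; the 1.2 kcal/mol reflects how the differences scatter, not how accurate the harmonic treatment is.

This pair: a change of 0.6 kcal/mol in the difference, within the 1.2 kcal/mol that covers eight pairs in ten; the dimethylcarbamoyl member lies lower in electronic energy, while in free energy no lower member can be named.

How often such an estimate holds was counted on some computed cases of the class; for further cases it may hold less often.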